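`O=C(C(F)(F)F)[C:9]1=[CH:2][CH2:5]O[CH2:1]1`

Look at the bonds that have to change: H5-C5 breaks, C1-H1 breaks, and H5-H1 forms. That is two bonds lost and one new bond, and the new one joins two hydrogens that start on different ring carbons. Where do those carbons stand? C1 and C5 are both bonded to the ring oxygen, so the two hydrogens leave from the two sides of that oxygen. What happens to the rest of the ring in `O=C([C:9]1=[CH:2][CH2:5]O[CH2:1]1)C(F)(F)F`? C2-C9 drops to a single bond, while C5-C2 and C9-C1 each rise to a double bond. C9 carries the trifluoroacetyl group throughout, and you end with `O=C(c1ccoc1)C(F)(F)F` and a free hydrogen molecule. As drawn, from left to right, this step is a loss of dihydrogen from a five-membered ring (a 1,4-elimination across the ring).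

The saddle point and the minima on both sides were optimised at B3LYP-D3(BJ)/def2-SVP, and every other level here is a single point on those geometries. So two questions are open. How high is the barrier, and how far does that number differ from level to level?

The level is B3LYP-D3(BJ)/def2-SVP in the gas phase and the energies are given in electronic energy, unless something else is named; a barrier is counted from the reactant at its lowest located minimum.

What happens when you leave the geometry's own level? Take the levels one basis set after another. Going from B3LYP-D3(BJ)/def2-SVP to ωB97X-D/def2-SVP//B3LYP-D3(BJ)/def2-SVP, in electronic energy in the gas phase, raises the barrier, counted from the reactant at its lowest located minimum, by 3.1 kcal/mol. Next, going from B3LYP-D3(BJ)/def2-SVP to ωB97X-D/def2-TZVP//B3LYP-D3(BJ)/def2-SVP, in electronic energy in the gas phase, raises the barrier, counted from the reactant at its lowest located minimum, by 4.4 kcal/mol. Then, going from B3LYP-D3(BJ)/def2-SVP to ωB97X-D/6-311+G(d,p)//B3LYP-D3(BJ)/def2-SVP, in electronic energy in the gas phase, raises the barrier, counted from the reactant at its lowest located minimum, by 4.6 kcal/mol. And the remaining level? Here, going from B3LYP-D3(BJ)/def2-SVP to ωB97M-V/def2-TZVP//B3LYP-D3(BJ)/def2-SVP, in electronic energy in the gas phase, raises the barrier, counted from the reactant at its lowest located minimum, by 3.0 kcal/mol.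

Now for the barriers themselves, and keep the same order in mind. The calculation starts you off with a 50.8 kcal/mol barrier in electronic energy above the reactant at its lowest located minimum at B3LYP-D3(BJ)/def2-SVP in the gas phase. Next on your list stands a 53.9 kcal/mol barrier in electronic energy above the reactant at its lowest located minimum at ωB97X-D/def2-SVP//B3LYP-D3(BJ)/def2-SVP in the gas phase. Then comes a 55.2 kcal/mol barrier in electronic energy above the reactant at its lowest located minimum at ωB97X-D/def2-TZVP//B3LYP-D3(BJ)/def2-SVP in the gas phase. After that you have a 55.4 kcal/mol barrier in electronic energy above the reactant at its lowest located minimum at ωB97X-D/6-311+G(d,p)//B3LYP-D3(BJ)/def2-SVP in the gas phase. The list closes with a 53.8 kcal/mol barrier in electronic energy above the reactant at its lowest located minimum at ωB97M-V/def2-TZVP//B3LYP-D3(BJ)/def2-SVP in the gas phase.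

What about the two ends of the step, with the ring on one side and the new ring and the hydrogen molecule on the other? Go through the levels once again. You begin with a reaction energy of 11.8 kcal/mol in electronic energy between the separate, relaxed molecules of the two sides at B3LYP-D3(BJ)/def2-SVP in the gas phase. The next entry is a reaction energy of 14.4 kcal/mol in electronic energy between the separate, relaxed molecules of the two sides at ωB97X-D/def2-SVP//B3LYP-D3(BJ)/def2-SVP in the gas phase. Then you read a reaction energy of 13.9 kcal/mol in electronic energy between the separate, relaxed molecules of the two sides at ωB97X-D/def2-TZVP//B3LYP-D3(BJ)/def2-SVP in the gas phase. After it stands a reaction energy of 14.9 kcal/mol in electronic energy between the separate, relaxed molecules of the two sides at ωB97X-D/6-311+G(d,p)//B3LYP-D3(BJ)/def2-SVP in the gas phase. Your last entry is a reaction energy of 13.1 kcal/mol in electronic energy between the separate, relaxed molecules of the two sides at ωB97M-V/def2-TZVP//B3LYP-D3(BJ)/def2-SVP in the gas phase.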